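The forecaster had before it only the drawn structures, the list of bonds that change, and the level and medium for which a barrier was asked; it had no computed energy, length or bond order. The reactant is `CC(=O)OCCCCl`, an acetate whose alkyl chain ends in a chloromethyl group, and the products are `CC(=O)O` and `C=CCCl`. In the labelled form `C[C:7](=[O:2])[O:5][CH2:8][CH2:6]CCl` the carbonyl oxygen O2 takes up H6 from C6. H6-O2 forms, H6-C6 breaks and C8-O5 breaks. The atoms O2, C7, O5, C8, C6 and H6 make up the ring of six reacting atoms at the transition state.

The forecaster reasoned that the chloromethyl group on C6 would act in two opposing ways. It thought that the group should make H6 somewhat easier to remove, and that it should at the same time disfavour positive charge at C8. The forecaster concluded that these two influences would roughly cancel, so that the barrier should lie close to that of an unsubstituted primary alkyl acetate. For the hydrogen transfer the forecaster pictured H6 roughly midway between C6 and O2, and it expected the transfer to trail the cleavage of the carbon-oxygen bond. The forecaster judged that, with that cleavage advanced and the carbon-carbon double bond only partly made, the transition state would be central.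

The geometry comes before the energy. At the reactant end the optimised structures show an H6-C6 distance of 1.10 Å at the reactant end of the path and a C8-O5 distance of 1.44 Å. At the saddle point the migrating hydrogen is found with an H6-O2 distance of 1.23 Å at the transition state. On this contact, the forecast of 1.25 Å for H6-O2 came out 0.02 Å too long, which counts as a hit. The bond that gives the hydrogen up appears with an H6-C6 distance of 1.39 Å. The forecast of 1.33 Å for H6-C6 came out 0.06 Å too short, which counts as a hit. The third bond of the set has a C8-O5 distance of 1.93 Å.

How far each bond has come is a matter of bond orders, and here the bond orders are of Wiberg's kind, in the IAO basis and the charges are IAO charges, at B3LYP-D3(BJ)/def2-SVP. By that count, H6-O2 has covered 53% of the way to its product bond order at the transition state, H6-C6 has covered 58% of the way to its product bond order and C8-O5 has covered 54% of the way to its product bond order. Over the set, the three forming and breaking bonds have made 55% of their change in bond order on average. The calculation also finds that the path runs in one stage. As to where the saddle point lies along the path, the blind forecast that the transition state would be central holds: the transition state is central.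

There remains the question of height. For what follows, energies are given in electronic energy at ωB97M-V/def2-TZVP//B3LYP-D3(BJ)/def2-SVP in the gas phase, unless something else is named, and a barrier is counted from the minimum at the reactant end of the path. The two ends of the path are separated by a reaction energy of 13.8 kcal/mol in electronic energy between the minima at the two ends of the path at ωB97M-V/def2-TZVP//B3LYP-D3(BJ)/def2-SVP in the gas phase. The medium was varied as well: going from the gas phase to the SMD (solvation model based on density) continuum model of acetonitrile at B3LYP-D3(BJ)/def2-SVP, in electronic energy, moves the barrier, counted from the reactant at its lowest located minimum, by 0.2 kcal/mol, which counts as about the same. At the level of the geometry itself the climb comes out as a 48.5 kcal/mol barrier in electronic energy above the minimum at the reactant end of the path at B3LYP-D3(BJ)/def2-SVP in the gas phase. A hybrid functional with a triple-zeta basis yields a 49.1 kcal/mol barrier in electronic energy above the minimum at the reactant end of the path at PBE0-D3(BJ)/def2-TZVP//B3LYP-D3(BJ)/def2-SVP in the gas phase. The reference single point gives a 52.2 kcal/mol barrier in electronic energy above the minimum at the reactant end of the path at ωB97M-V/def2-TZVP//B3LYP-D3(BJ)/def2-SVP in the gas phase. Against that value, the blind forecast of 47.0 kcal/mol for the barrier in electronic energy above the minimum at the reactant end of the path at ωB97M-V/def2-TZVP//B3LYP-D3(BJ)/def2-SVP in the gas phase came out 5.2 kcal/mol too low.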